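`CO[c:7]1o[cH:3][cH:6][cH:4]1.C/[N:9]=[CH:5]/c1cccnc1`

Both reactions start from the same furan, `CO[c:7]1o[cH:3][cH:6][cH:4]1`, which has a methoxy group on C7, and both bring to it a carbon-nitrogen double bond, C5-N9, with a methyl group on N9. For the 3-pyridyl member, the reaction as drawn is `CO[c:7]1o[cH:3][cH:6][cH:4]1.C/[N:9]=[CH:5]/c1cccnc1>>CO[C@@:7]12O[C@@H:3]([CH:6]=[CH:4]1)[N:9](C)[C@H:5]2c1cccnc1`. Two bonds form in both reactions: C7-C5 and C3-N9. C5-N9, C7-C4 and C6-C3 each drop to a single bond, and C4-C6 rises to a double bond. The atoms C7, C5, N9, C3, C6 and C4 then make up a six-membered ring in the product, bridged by the furan oxygen. Only one thing differs: the group on C5. The partner is `C/[N:9]=[CH:5]/c1cccnc1` in the 3-pyridyl member and `C/[N:9]=[CH:5]/C1CC1` in the cyclopropyl member. Everything else in the two partners, including the methyl group on N9 and the hydrogen on C5, is the same. The group stands directly on C5, one end of the forming bond C7-C5. N9, one end of the forming bond C3-N9, is bonded to C5. What does this exchange do to the barrier? How do the two forming bonds respond at the transition state? Does any difference reach the end of the step?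

For the energies, unless the sentence names something else, read every energy as electronic energy at ωB97M-V/def2-TZVP on geometries from B3LYP-D3(BJ)/def2-SVP in the gas phase and every barrier as measured from the separated molecules. In the calculation, from the cyclopropyl member to the 3-pyridyl member the barrier in electronic energy above the separated molecules at ωB97M-V/def2-TZVP//B3LYP-D3(BJ)/def2-SVP in the gas phase goes down by 2.1 kcal/mol, from 31.6 kcal/mol to 29.5 kcal/mol. On the same geometries, the barrier in electronic energy above the separated molecules at B3LYP-D3(BJ)/def2-SVP in the gas phase for the cyclopropyl member, 28.6 kcal/mol, is higher than that for the 3-pyridyl member, 25.1 kcal/mol.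

The two transition states can now be taken one bond at a time. Here the bond orders are of Wiberg's kind, in the IAO basis, at B3LYP-D3(BJ)/def2-SVP. The group stands on C5. The bond to ask about next is C7-C5. How long is it in each member? The optimised structures show that C7-C5 at the transition state of the cyclopropyl member, 2.05 Å, is shorter than that bond at the transition state of the 3-pyridyl member, 2.25 Å. The other forming bond is C3-N9, which ends on the neighbour of C5. C3-N9 at the transition state of the 3-pyridyl member, 1.85 Å, is shorter than that bond at the transition state of the cyclopropyl member, 2.02 Å. Which of the two bonds has come further in each member? C7-C5 and C3-N9 are about equally far along at the transition state of the cyclopropyl member, and at the transition state of the 3-pyridyl member, C7-C5 is less advanced than C3-N9. How evenly do the two bonds change? The synchronicity at the transition state of the 3-pyridyl member, 0.80, is smaller than that at the transition state of the cyclopropyl member, 0.96. How far has the pair come on average? The mean share of their change in bond order that the two forming bonds have made at the transition state of the cyclopropyl member, 49%, and that at the transition state of the 3-pyridyl member, 48%, are about the same, and the transition state is central in both members. At the end of the step, the reaction energy in electronic energy between the separate, relaxed molecules of the two sides at ωB97M-V/def2-TZVP//B3LYP-D3(BJ)/def2-SVP in the gas phase for the cyclopropyl member, -5.8 kcal/mol, and that for the 3-pyridyl member, -5.7 kcal/mol, are about the same. Which distance at the transition state goes with the barrier in this pair?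

In this pair the lower barrier in electronic energy above the separated molecules at ωB97M-V/def2-TZVP//B3LYP-D3(BJ)/def2-SVP in the gas phase goes with the shorter C3-N9 distance at the transition state.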